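`[C@@H]1(Cn2nc(Cc3cccc(c3)Cl)c3ccccc3c2=O)[N:4](CCC1)C.[CH3:3][Cl:5]`

The two bonds we have to talk about are N4-C3 and C3-Cl5, and here they are in the reaction as drawn: `[C@@H]1(Cn2nc(Cc3cccc(c3)Cl)c3ccccc3c2=O)[N:4](CCC1)C.[CH3:3][Cl:5]>>c1(Cc2cccc(Cl)c2)c2c(c(=O)n(n1)C[C@H]1CCC[N+:4]1(C)[CH3:3])cccc2.[Cl-:5]`. N4-C3 forms and C3-Cl5 breaks. Let us read the left side with care. N4 is bonded to three carbons: a methyl group and two ring carbons. The saturated ring of the substrate has five atoms. One ring carbon next to N4 carries a methylene group, and that methylene group joins a nitrogen of the fused ring system, which also bears a carbonyl group and a chlorobenzyl group. The chlorine on that benzyl group is a different atom from Cl5, and no bond to it changes. C3 carries three hydrogens and Cl5. On the right, N4 bears four carbons and a formal positive charge, and Cl5 stands alone as chloride. So N4 and Cl5 both have business with the same carbon, C3.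

The drawing shows a substitution of halide by a tertiary amine.

We have some questions for the transition state. How long are the two bonds there? How are N4, C3 and Cl5 arranged? Which partner gives electrons? And how high is the climb?

Let us put the reference distances on the board. The chloromethane has C3-Cl5 of length 1.79 Å in the path's first minimum. For the other bond, on the right of the arrow, we have N4-C3 at 1.50 Å at the end of the path. Now the middle picture: the transition state shows 2.00 Å for N4-C3 and 2.28 Å for C3-Cl5 at the saddle. Around C3, the optimised structure shows N4-C3-Cl5 at 176° at the saddle.

A word on terms: the charges and the Wiberg bond orders come from GFN2-xTB. What are the two bond orders in this picture? We read a bond order of 0.38 for N4-C3 at the saddle point and a bond order of 0.54 for C3-Cl5.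

Which partner gives electrons, then? The substrate has given up charge at the saddle point, and the chloromethane has taken up charge at the transition state.

That leaves the energy, and for it, the scale is gas-phase electronic energy, from the separate molecules, unless noted. A neural network potential named OrbMol v2 gave both energies and geometries. The calculation gives this step a 13.1 kcal/mol barrier. The barrier rests on one starting conformer. The potential approximates ωB97M-V/def2-TZVPD.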